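In `F[C:5]1(CC2CC2)[N:8]=[N:4]1>>F[C:5]CC1CC1.[N:8]#[N:4]`, the bonds to be broken are C5-N8 and C5-N4. The step drawn here, read from left to right, is a loss of dinitrogen from a diazirine to a carbene. The diazirine `F[C:5]1(CC2CC2)[N:8]=[N:4]1` is a three-membered ring of C5, N8 and N4, with a double bond drawn between the two nitrogen atoms. C5 is the single carbon atom of this ring. Outside the ring, C5 carries a fluorine atom and a cyclopropylmethyl group, whose methylene carbon links it to a cyclopropane ring. N8 and N4 carry no further substituent. N8-N4 rises to a triple bond, and the two nitrogen atoms depart as dinitrogen, `N#N`. In the product `F[C:5]CC1CC1`, C5 is the carbene carbon: it now bears the fluorine atom and the methylene carbon alone, with no nitrogen attached. Counted from the reactant at its lowest located minimum: electronic energies, gas phase, geometries from B3LYP-D3(BJ)/def2-SVP throughout. This step's barrier is 36.9 kcal/mol at B3LYP/def2-SVP and 36.6 kcal/mol at B3LYP-D3(BJ)/def2-SVP: it moves by -0.3 kcal/mol. Computed alike, 106 steps of its class show a median move of -0.3 kcal/mol; eight of ten of those steps lie between -0.8 kcal/mol and +0.6 kcal/mol: this step lies inside that span. A small median move, -0.3 kcal/mol: the allowance is what to mind; the B3LYP-D3(BJ)/def2-SVP barrier of a next step computed alike is estimated from its B3LYP/def2-SVP barrier by adding the class's median, and 0.9 kcal/mol is the allowance: the sum lay that near in eight of ten or more of the steps counted. The bare distance between this step's two barriers is 0.3 kcal/mol; the class's median added gives a sum of 36.6 kcal/mol, 0.0 kcal/mol away: within the allowance. This step belongs to the 106 steps counted.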